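`[CH2:7]=[N+:8]=[N-:3].C[C:4](C=O)=[CH2:9]`

Question: what does the calculation say of this step, and what margin does it leave for a further step of its class?

Methyl and aldehyde groups sit on C4, C9 is a methylene end bonded to C4, and C7, a second methylene end, is bonded to N8, which carries the terminal N3: `[CH2:7]=[N+:8]=[N-:3].C[C:4](C=O)=[CH2:9]>>C[C@@:4]1(C=O)[N:3]=[N:8][CH2:7][CH2:9]1`.

As drawn, from left to right, this step is a 1,3-dipolar cycloaddition of a diazo compound to an alkene.

The diazo compound is diazomethane, with a formal positive charge on N8 and a formal negative charge on N3. The alkene is an unsaturated aldehyde, with its aldehyde carbon bonded directly to C4. The product is an uncharged five-membered ring of C4, N3, N8, C7 and C9. Two bonds form: C7-C9 and N3-C4. No bond breaks outright; C7-N8 drops to a single bond, and C9-C4 drops to a single bond. In the product C4 is a stereocentre, drawn as one enantiomer.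

Electronic energies in the gas phase are used throughout; reaction energies are differences between the separate, relaxed molecules of the two sides; the geometries come from B3LYP-D3(BJ)/def2-SVP and stay the same at both levels. This step's reaction energy is -29.5 kcal/mol at B3LYP-D3(BJ)/def2-SVP and -35.4 kcal/mol at ωB97M-V/def2-TZVP: the reaction energy shifts by -5.9 kcal/mol. For this class (719 counted steps), the shift has a median of -5.9 kcal/mol, eight of ten from -7.4 kcal/mol to -4.4 kcal/mol; this step, one of those counted, lies inside that span. With a further step of this class in hand, take 5.9 kcal/mol off its reaction energy at B3LYP-D3(BJ)/def2-SVP to estimate the one at ωB97M-V/def2-TZVP, allowing 1.5 kcal/mol, that span's farthest reach from its median; the margin is on the shift between the two levels alone, not on how accurate either level is. On this step -29.5 kcal/mol less 5.9 kcal/mol gives -35.4 kcal/mol, which is the value computed at ωB97M-V/def2-TZVP to the tenth.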